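`CC[C:9](=[O:1])/[C:5](C(F)F)=[C:7](/C)[O:6][SiH:3](C)C`

What does one group on C5 change when silicon passes from O6 to O1? I start with the structures. The difluoromethyl member is `CC[C:9](=[O:1])/[C:5](=[C:7](/C)[O:6][SiH:3](C)C)C(F)F`. The formyl member is `CC[C:9](=[O:1])/[C:5](C=O)=[C:7](/C)[O:6][SiH:3](C)C`. Nothing else differs between them. C9 carries an ethyl group and O1. C7 carries a methyl group and O6. O6 carries Si3, with its two methyl groups. C5 joins C7 to C9, and the varied group sits on C5.

Now the bonds. O1-Si3 forms and O6-Si3 breaks. C5 is in neither of these, and it stands two bonds from each oxygen. It is still no bystander atom. C5-C7 drops to a single bond, and C9-C5 rises to a double bond. C7-O6 rises to a double bond, and O1-C9 drops to a single bond. The group therefore sits on a reacting atom of the chain, though away from silicon.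

That leaves me with open questions. How much does the barrier move? Where does silicon stand between its two oxygens in each member? Do the charges on the three atoms around it differ? Where does each step end?

I take the barrier first. Barriers are counted from the reactant at its lowest located minimum; unless something else is named they are given in electronic energy, in the gas phase, at ωB97M-V/def2-TZVP//B3LYP-D3(BJ)/def2-SVP. In the calculation, from the difluoromethyl member to the formyl member the barrier in electronic energy above the reactant at its lowest located minimum at ωB97M-V/def2-TZVP//B3LYP-D3(BJ)/def2-SVP in the gas phase goes down by 1.3 kcal/mol, from 6.2 kcal/mol to 4.9 kcal/mol.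

Next I go to the saddle points. By bond order is meant the Wiberg bond order in the IAO basis, by charge the IAO charge, at B3LYP-D3(BJ)/def2-SVP. I begin with the forming bond and set the breaking bond beside it: O1-Si3 at the transition state of the difluoromethyl member, 1.94 Å, and O6-Si3, 1.91 Å, are about the same. I ask the same of the other member, and O1-Si3 at the transition state of the formyl member, 1.94 Å, and O6-Si3, 1.92 Å, are about the same.

Now I lay the two members side by side, charges included. The two members are about the same in the O1-Si3 distance, the O6-Si3 distance, the charge on O1, the charge on O6 and the charge on Si3, all at the transition state. I place each saddle point along its path as well: the transition state is central in both members.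

Then I go to the end of the step. Silicon sits on O1 in `CC/C(O[SiH](C)C)=C(/C(C)=O)C(F)F` and in `CC/C(O[SiH](C)C)=C(\C=O)C(C)=O`. For these two products, the reaction energy in electronic energy between the separate, relaxed molecules of the two sides at ωB97M-V/def2-TZVP//B3LYP-D3(BJ)/def2-SVP in the gas phase for the difluoromethyl member, -0.1 kcal/mol, and that for the formyl member, -0.4 kcal/mol, are about the same.

One check remains, the same pair of barriers at the level used for the geometries. Here the barrier in electronic energy above the reactant at its lowest located minimum at B3LYP-D3(BJ)/def2-SVP in the gas phase for the difluoromethyl member, 5.7 kcal/mol, and that for the formyl member, 5.3 kcal/mol, are about the same.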